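Forecast first, then the calculated numbers, for the addition of `CN(C)C(=O)[CH:6]=[N+:1]=[N-:9]` to `[CH2:8]=[CH:2]C(N)=O`.

The forecaster thought at once of a dipolar cycloaddition when it saw a diazo compound next to an alkene. As drawn, C6 carries the dimethylamide carbonyl group and is joined to N1, and N1 is joined to the end nitrogen N9. In the alkene, C2 carries the primary amide group and C8 is the methylene end. The product `CN(C)C(=O)[C@@H:6]1[N:1]=[N:9][CH2:8][C@H:2]1C(N)=O` is a ring of five atoms, so two new bonds are needed. C6-C2 forms, and N9-C8 forms. The two amide-bearing carbons end up as neighbours in that ring. For naming: partner A is `CN(C)C(=O)[CH:6]=[N+:1]=[N-:9]`, which bears N1, C6 and N9, and partner B is `[CH2:8]=[CH:2]C(N)=O`, which bears C2 and C8.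

Now the reasoning behind the guesses. The forecaster reasoned that an amide group on each partner pulls electron density away, and it reasoned that the frontier-orbital match should therefore be mediocre. It expected a barrier somewhat above that of a simple diazoalkane with an acrylate, yet still in the range it thought usual for cycloadditions of this family. The forecaster assumed that attraction between the amide groups would stabilise the complex of the two molecules, which should add a bit to a climb counted from that complex. On the geometry, the forecaster argued that C6 would be the nucleophilic end of the dipole but would have to attack the substituted alkene carbon, while N9 would go for the unsubstituted one. It reasoned that the nitrogen-carbon bond could be as advanced as the carbon-carbon bond or ahead of it, so the two forming bonds should come out close in length, with the carbon-carbon one a little longer. The forecaster pictured both bonds as still long while the alkene would already be pyramidalising, and it concluded that the transition state should be central.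

On to the calculation, geometry before energy. At the saddle point the reacting atoms form a ring of five atoms. The optimised structure has a C6-C2 distance of 2.25 Å at the transition state. The forecast of 2.30 Å for C6-C2 is 0.05 Å longer than the calculated value and counts as a hit. For reference, the same contact ends as a C6-C2 distance of 1.54 Å at the product end of the path. The other new bond shows an N9-C8 distance of 2.14 Å at the transition state. For this nitrogen-carbon contact, the forecast of 2.20 Å for N9-C8 is 0.06 Å longer than the calculated value and counts as a hit. Its end point is an N9-C8 distance of 1.48 Å at the product end of the path.

Next question: how far have the bonds come? A note on definitions: the bond orders are of Wiberg's kind, in the IAO basis and the charges are IAO charges, at B3LYP-D3(BJ)/def2-SVP. By that measure C6-C2 has made 34% of its change in bond order at the transition state, and N9-C8 has made 38% of its change in bond order. On average the two forming bonds stand at 36% of their change in bond order. As for the place of the saddle point on the path, the blind forecast that the transition state would be central does not hold: the transition state is early. Regarding the sequence, along the path N9-C8 and C6-C2 change together, and along the path the bonds change in one stage.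

The orbitals are worth writing down too: the gap from the HOMO of partner B to the LUMO of partner A at B3LYP-D3(BJ)/def2-SVP, 5.0 eV, is smaller than the gap from the HOMO of partner A to the LUMO of partner B at B3LYP-D3(BJ)/def2-SVP, 5.5 eV.

What does reaching that geometry cost each molecule? The electronic distortion energy of partner A at B3LYP-D3(BJ)/def2-SVP in the gas phase, 26.4 kcal/mol, is larger than that of partner B, 6.8 kcal/mol. Against this stands an electronic interaction energy of -25.1 kcal/mol between the two distorted partners at the transition state at B3LYP-D3(BJ)/def2-SVP in the gas phase.

Finally the energies. Convention for my notes: what follows is electronic energy at ωB97M-V/def2-TZVP on geometries from B3LYP-D3(BJ)/def2-SVP in the gas phase wherever nothing else is named, with each barrier counted from the complex of the two partners. The whole step comes with a reaction energy of -32.7 kcal/mol in electronic energy between the minima at the two ends of the path at ωB97M-V/def2-TZVP//B3LYP-D3(BJ)/def2-SVP in the gas phase. Two other functionals, to see the spread. One gives a barrier of 17.6 kcal/mol in electronic energy above the complex of the two partners at PBE0-D3(BJ)/def2-SVP//B3LYP-D3(BJ)/def2-SVP in the gas phase. Another gives a barrier of 23.1 kcal/mol in electronic energy above the complex of the two partners at ωB97X-D/def2-TZVP//B3LYP-D3(BJ)/def2-SVP in the gas phase. The reference value for these notes is a barrier of 20.9 kcal/mol in electronic energy above the complex of the two partners at ωB97M-V/def2-TZVP//B3LYP-D3(BJ)/def2-SVP in the gas phase. The blind forecast of 21.0 kcal/mol for the barrier in electronic energy above the complex of the two partners at ωB97M-V/def2-TZVP//B3LYP-D3(BJ)/def2-SVP in the gas phase lies 0.1 kcal/mol over the calculated value and counts as a hit.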